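`C[C:3](=[CH:5][CH-:8][N+:1](c1ccc([N+](=O)[O-])cc1)=[CH2:7])[CH3:10]>>C[C:3](/[CH:5]=[CH:8]\[N:1](c1ccc([N+](=O)[O-])cc1)[CH3:7])=[CH2:10]`

`CCC[N+:1](=[CH2:7])[CH-:8][CH:5]=[C:3](C)[CH3:10]>>CCC[N:1]([CH3:7])/[CH:8]=[CH:5]\[C:3](C)=[CH2:10]`

One class holds both reactions shown: taken from left to right as drawn, either one is a [1,6] shift of hydrogen from a methyl group, cis to the dipole on the far carbon of the vinyl group, to the methylene end of a vinyl azomethine ylide, giving an N-methyl-1-aminodiene.

In both reactions the same seven named atoms stand in the same sequence: N1 carries C7 and C8, C8 is joined to C5, C5 to C3, and C3 to C10, which bears H10. The left-hand side is in each case a vinyl azomethine ylide. N1 bears a formal positive charge and a double bond to the methylene carbon C7, C8 bears a formal negative charge, and a double bond joins C5 and C3. C10 is one of the two methyl groups on C3, with H10 among its hydrogens. The right-hand side is in each case an aminodiene, in which C7 is a methyl group on N1, with H10 among its hydrogens, and C10 is a methylene end on C3. The H10-C7 bond is new on the right-hand side, and the H10-C10 bond is gone. The C10-C3 bond rises to a double bond, and so does the C5-C8 bond, drawn with C3 and N1 cis. The C3-C5 bond drops to a single bond, as does the N1-C7 bond. The formal charges on N1 and C8 are gone. One group differs between the members, the group on N1: the 4-nitrophenyl member has a benzene ring with a nitro group para to N1, and the propyl member has an unbranched chain of three carbons. On each side of each reaction this group stands directly on N1, an atom of the N1-C7 bond; C5, C3 and C10 lie beyond C8.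

Neither the kind of energy nor the medium changes: each number is an electronic reaction energy in the gas phase; reactants and products keep the structures optimised at B3LYP-D3(BJ)/def2-SVP, at whichever level their energy is computed; a reaction energy is, for both members, the difference between the reactant and the product, each at its lowest located minimum, left-hand side subtracted from right-hand side; reaction energies are ranked with their signs, the more negative being the lower, and not ranked at 1.0 kcal/mol or less apart.

The reaction energies at M06-2X/def2-TZVP are -32.1 kcal/mol (the 4-nitrophenyl member) and -23.7 kcal/mol (the propyl member), so that the 4-nitrophenyl member lies 8.4 kcal/mol lower.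

For the reaction energy at ωB97M-V/def2-TZVP the calculation returns -33.2 kcal/mol for the 4-nitrophenyl member and -26.3 kcal/mol for the propyl member; the 4-nitrophenyl member's reaction energy is the lower of the two, by 6.9 kcal/mol.

The difference, the propyl member's reaction energy less the 4-nitrophenyl member's, is what a formal exchange would cost or give: the propyl member's reaction forwards together with the 4-nitrophenyl member's backwards.

Between M06-2X/def2-TZVP and ωB97M-V/def2-TZVP the shifts in reaction energy are -1.1 kcal/mol for the 4-nitrophenyl member, -2.6 kcal/mol for the propyl member; the difference was +8.4 kcal/mol and becomes +6.9 kcal/mol: a change of 1.5 kcal/mol.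

For 58 counted pairs from 63 reactions of the class, 0.5 kcal/mol is the median size of a difference's change, 1.4 kcal/mol that of a reaction energy's shift; in eight pairs out of ten the change is 1.1 kcal/mol or less; of 51 pairs with a lower member at M06-2X/def2-TZVP, that member is still the lower at ωB97M-V/def2-TZVP in 49, the other one in none, and the call is too close in 2; the pairs counted for the class include this pair.

For one more pair from the class, estimate the difference at ωB97M-V/def2-TZVP by the one at M06-2X/def2-TZVP; eight times out of ten the two lie within 1.1 kcal/mol; in 49 of the 51 ranked pairs the lower member stays the same; a difference changes by 0.5 kcal/mol in the median, a reaction energy on its own shifts by 1.4 kcal/mol: at least twice as much; the 1.1 kcal/mol reflects how the differences scatter, not how accurate either level is.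

This pair's own difference changes by 1.5 kcal/mol between the two settings, outside the rule's 1.1 kcal/mol; and the 4-nitrophenyl member keeps the lower reaction energy from M06-2X/def2-TZVP to ωB97M-V/def2-TZVP.

How often such an estimate holds was counted on some computed cases of the class; for further cases it may hold less often.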